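`FC(F)(F)[C:8]1=[CH:5]CCC1.C[C:6](=[O:10])[O:4][OH:3]`

The question: what does exchanging the trifluoromethyl group on C8 for a difluoromethyl group do to the barrier and the transition state of this oxygen transfer to a ring alkene?

The first reaction, as drawn, is `FC(F)(F)[C:8]1=[CH:5]CCC1.C[C:6](=[O:10])[O:4][OH:3]>>FC(F)(F)[C@:8]12CCC[C@H:5]1[O:3]2.C[C:6]([OH:10])=[O:4]`. The second member has the alkene `FC(F)[C:8]1=[CH:5]CCC1` and the same partner `C[C:6](=[O:10])[O:4][OH:3]`. In both alkenes, C8 and C5 are the two carbons of the ring double bond. C8 bears the varied group, and C5 bears one hydrogen. The change thus sits directly on an atom that gains a bond, and the neighbouring ring atom gains one too. O3 is the oxygen that moves across: C8-O3 forms, C5-O3 forms and O3-O4 breaks. In the same step, O3-H3 breaks and H3-O10 forms. C8-C5 drops to a single bond, C6-O10 drops to a single bond, and O4-C6 rises to a double bond. The product `FC(F)(F)[C@]12CCC[C@H]1O2` holds a three-membered ring with one oxygen atom, fused to the five-membered carbon ring.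

Two things are open. What happens to the barrier when one fluorine on the group is replaced by hydrogen? And which bonds at the transition state respond?

As for the energies, here the level is ωB97M-V/def2-TZVP//B3LYP-D3(BJ)/def2-SVP in the gas phase, energies are told in electronic energy and a barrier is measured from the separated molecules, save where something else is named. In the calculation, from the trifluoromethyl member to the difluoromethyl member the barrier in electronic energy above the separated molecules at ωB97M-V/def2-TZVP//B3LYP-D3(BJ)/def2-SVP in the gas phase goes down by 1.6 kcal/mol, from 24.4 kcal/mol to 22.8 kcal/mol.

Now the transition states, for which charges are IAO charges and bond orders are Wiberg bond orders in the IAO basis, at B3LYP-D3(BJ)/def2-SVP. The optimised structures show C8-O3 at 1.97 Å and C5-O3 at 2.12 Å and H3-O10 at 1.55 Å and O3-H3 at 1.03 Å and O3-O4 at 1.86 Å at the transition state of the trifluoromethyl member, alongside C8-O3 at 1.98 Å and C5-O3 at 2.17 Å and H3-O10 at 1.59 Å and O3-H3 at 1.02 Å and O3-O4 at 1.86 Å at the transition state of the difluoromethyl member.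

Start with C8-O3, the new bond at the carbon that carries the group, and with the other bonds at O3. The two members are about the same in the C8-O3 distance, the O3-H3 distance, the O3-O4 distance, the charge on C5, the charge on O3, the charge on H3, the charge on O4 and the charge on O10, all at the transition state.

What of C5-O3, the new bond at the neighbouring carbon? C5-O3 at the transition state of the trifluoromethyl member, 2.12 Å, is shorter than that bond at the transition state of the difluoromethyl member, 2.17 Å.

The proton transfer comes next: how close has H3 come to O10? H3-O10 at the transition state of the difluoromethyl member, 1.59 Å, is longer than that bond at the transition state of the trifluoromethyl member, 1.55 Å.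

What charge sits on C8 itself? The calculation places 0.06 e on C8 at the transition state of the trifluoromethyl member, beside 0.08 e on C8 at the transition state of the difluoromethyl member.

How evenly do the bonds change within each member? Between the two bonds at O3 that are drawn in the ring and the peroxide, at the transition state of the trifluoromethyl member, C5-O3 is less advanced than O3-O4, and at the transition state of the difluoromethyl member, O3-O4 is further along than C5-O3. Setting the ring closure at C8 against the proton transfer, at the transition state of the trifluoromethyl member, C8-O3 is further along than H3-O10, and at the transition state of the difluoromethyl member, C8-O3 is further along than H3-O10. For the peroxide bond, at the transition state of the trifluoromethyl member, O3-O4 is further along than H3-O10, and at the transition state of the difluoromethyl member, H3-O10 is less advanced than O3-O4.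

Where on the path do these structures stand? The transition state is early in both members.

Where does the step end? The reaction energy in electronic energy between the separate, relaxed molecules of the two sides at ωB97M-V/def2-TZVP//B3LYP-D3(BJ)/def2-SVP in the gas phase for the trifluoromethyl member, -52.5 kcal/mol, and that for the difluoromethyl member, -53.4 kcal/mol, are about the same.

And the barriers at the level of the geometries? The barrier in electronic energy above the separated molecules at B3LYP-D3(BJ)/def2-SVP in the gas phase for the trifluoromethyl member, 12.4 kcal/mol, is higher than that for the difluoromethyl member, 10.3 kcal/mol.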